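`O=[C:1]1[CH2:4][C@H:8](c2ccc(Br)cc2)[O:9]1>>O=[C:1]=[O:9].Brc1ccc([CH:8]=[CH2:4])cc1`

`O=[C:1]1[CH2:4][C@@H:8](C2CC2)[O:9]1>>O=[C:1]=[O:9].C1CC1[CH:8]=[CH2:4]`

The two reactions shown share their class: either one, taken from left to right as drawn, is a loss of carbon dioxide from a beta-lactone ([2+2] cycloreversion to an alkene).

A single group separates the two structures: C8 carries a 4-bromophenyl group in the 4-bromophenyl member and a cyclopropyl group in the cyclopropyl member. The left-hand side of each reaction is one molecule, a four-membered ring of C1, C4, C8 and O9. In this ring C1 is a carbonyl carbon bonded to C4 and O9, C4 is a methylene carbon, and C8 bears one hydrogen and the varied group. The right-hand side of each reaction is two molecules. One is carbon dioxide, which holds C1, O9 and the former carbonyl oxygen. The other is an alkene made of C8 and C4 with the varied group attached. The same bonds change in both reactions. C4-C1 breaks and C8-O9 breaks, which opens the ring and separates the two fragments. C4-C8 rises to a double bond, and O9-C1 rises to a double bond. The varied group is bonded directly to C8, an atom whose bonds change, on both sides of each reaction. On the left-hand side it stands on the ring carbon bonded to O9 and C4, and on the right-hand side on the alkene carbon double-bonded to C4.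

Lower means further towards the negative; at 1.0 kcal/mol or less apart, two reaction energies are too close to call; the reaction energies compared are electronic ones, for the gas phase; right-hand side less left-hand side, taken between the separate, relaxed molecules of the two sides: that is either member's reaction energy; structures are not part of the comparison: reactants and products are those optimised at B3LYP-D3(BJ)/def2-SVP for both levels.

At B3LYP-D3(BJ)/def2-SVP the reaction energy of the 4-bromophenyl member is -11.7 kcal/mol and that of the cyclopropyl member -8.2 kcal/mol, so that the 4-bromophenyl member lies 3.5 kcal/mol lower.

Taken at B3LYP-D3(BJ)/def2-TZVP, the reaction energy is -16.9 kcal/mol in the 4-bromophenyl member's case and -13.9 kcal/mol in the cyclopropyl member's: a difference of 3.0 kcal/mol, and the 4-bromophenyl member lies lower.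

The difference, the cyclopropyl member's reaction energy less the 4-bromophenyl member's, is itself a reaction energy: that of a formal exchange, the cyclopropyl member's reaction run forwards and the 4-bromophenyl member's run backwards.

The step from B3LYP-D3(BJ)/def2-SVP to B3LYP-D3(BJ)/def2-TZVP changes the reaction energy of the 4-bromophenyl member by -5.2 kcal/mol and that of the cyclopropyl member by -5.7 kcal/mol; with its sign, the difference is +3.5 kcal/mol before and +3.0 kcal/mol after the change, 0.5 kcal/mol apart.

The count for this class covers 196 pairs built from 106 reactions: the median shift of a reaction energy is 5.7 kcal/mol in size, the median change of a difference 0.3 kcal/mol; eight in ten differences change by 0.6 kcal/mol or less; ranking is possible at B3LYP-D3(BJ)/def2-SVP for 140 pairs: at B3LYP-D3(BJ)/def2-TZVP the ranking comes out the same in 133, opposite in none, too close to call in 7; this pair was itself counted for the class.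

In the case of one more pair from this class, the difference at B3LYP-D3(BJ)/def2-TZVP can be put equal to the one at B3LYP-D3(BJ)/def2-SVP, a rule that is off by 0.6 kcal/mol or less eight times out of ten; the lower member stays the lower in 133 of 140 pairs that can be ranked; single reaction energies are shifted at least twice as much, 5.7 kcal/mol against 0.3 kcal/mol in the median; the 0.6 kcal/mol reflects how the differences scatter, not how accurate either level is.

This pair's own difference changes by 0.5 kcal/mol between the two settings, within the rule's 0.6 kcal/mol; and the 4-bromophenyl member keeps the lower reaction energy from B3LYP-D3(BJ)/def2-SVP to B3LYP-D3(BJ)/def2-TZVP.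

How often such an estimate holds was counted on some computed cases of the class; for further cases it may hold less often.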